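Read the two structures as drawn, and ask at each point what has to be known. The amino member is `N[C:5](=[O:4])[CH2:3][C:7](N)=O`, and its step is `N[C:5](=[O:4])[CH2:3][C:7](N)=O>>N[C:5]([O:4][C:7](N)=O)=[CH2:3]`. The methyl member is `C[C:5](=[O:4])[CH2:3][C:7](N)=O`, going to `C[C:5]([O:4][C:7](N)=O)=[CH2:3]`. In both, the methylene carbon C3 sits between the carbonyl carbon C5 and the carbamoyl carbon C7. The carbamoyl group leaves C3 and is found on O4 in the product. C7-O4 forms. C3-C7 breaks. The four atoms C3, C5, O4 and C7 make up the ring at the saddle point.

What is changed? The group on C5, an amino group in one member and a methyl group in the other. C5 itself takes part in neither the new bond nor the broken one. It is the neighbour of both O4 and C3, one atom from each event.

What is open, then? How high is the barrier with each group? Does O4 stand at the same distance from C7 in both saddle points? Is the breaking bond touched by the change? Where does each step end in energy?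

An energy needs its convention: unless something else is named, an energy here is an electronic energy at B3LYP-D3/TZVP in the gas phase, and a barrier is counted from the reactant as the data set optimised it on its own. The energies are the RGD1 data set's own, at B3LYP-D3/TZVP; the set assigned each saddle point to its reaction with a trained classifier and reports no path followed from any of them at a DFT level; bond orders and charges are ours, at B3LYP-D3(BJ)/def2-SVP on the data set's geometries.

On the height, the calculation gives this much: the barrier in electronic energy at B3LYP-D3/TZVP in the gas phase (above the reactant as the data set optimised it on its own) of the amino member and that of the methyl member lie 0.7 kcal/mol apart, which counts as about the same.

Now the two saddle points, one bond after the other. The varied group sits next to O4. The bond to ask about is C7-O4, and the calculation finds that C7-O4 at the transition state of the amino member, 1.74 Å, is shorter than that bond at the transition state of the methyl member, 1.84 Å.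

What of C3-C7, and of how much of their change the bonds have made? For that a definition is needed: bond orders are Wiberg bond orders in the IAO basis, at B3LYP-D3(BJ)/def2-SVP on the data set's geometries. With it in hand, the two members are about the same in the C3-C7 distance and the mean share of their change in bond order that the two forming and breaking bonds have made, all at the transition state. On the position of each saddle point between its two sides, the transition state is central in both members.

How evenly do the four changing bonds share the change? By the calculation, the synchronicity at the transition state of the methyl member, 0.79, is smaller than that at the transition state of the amino member, 0.87.

One question is left: the energy of the product side against the reactant side. Here the calculation finds that the reaction energy in electronic energy at B3LYP-D3/TZVP in the gas phase (between the molecules of the two sides, each as the data set optimised it on its own) for the amino member, 25.2 kcal/mol, is higher than that for the methyl member, 12.6 kcal/mol.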